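All a forecaster could see here was the drawing: which atoms are bonded, which bonds have to change, and the question of how hard the step is. No energy, no length and no charge from the calculation was in view. The step on the page is this: `COC(=O)[C@:7]12C[C@@](C)([N+](=O)[O-])[C@H:5]([CH:2]=[CH:4]1)[O:6][C:9]2=O>>COC(=O)[C:7]1=[CH:4][CH:2]=[CH:5][C@](C)([N+](=O)[O-])C1.O=[C:9]=[O:6]`. As drawn, from left to right, this step is a retro-Diels-Alder loss of carbon dioxide from the bicyclic adduct of a 2-pyrone and an alkene.

Read the drawing as a chemist would. C7 carries the ester group and is joined to C9, the ring carbonyl carbon. O6 links C9 to C5. Two bonds break, C7-C9 and C5-O6, and C9 leaves with O6 and its carbonyl oxygen as carbon dioxide. The six-membered carbocycle stays behind. In it C4-C2 drops to a single bond, while C7-C4 and C2-C5 each rise to a double bond, as does O6-C9 in the departing carbon dioxide.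

The forecaster reasoned that C5-O6 should be the bond that stretches furthest. It expected any electron deficiency at C5 to spread over the neighbouring allyl fragment as that bond lengthened. It also expected the ester group on C7 to accept some electron density, but it judged that a carbon-carbon bond would trail a carbon-oxygen bond here. The forecaster concluded that both bonds would be well stretched at the transition state, with C5-O6 the longer of the two. The forecaster weighed the barrier in a similar way: the products would gain a conjugated diene and a free gas molecule, but the bicyclic skeleton would have to unfold substantially before either fragment was stabilised. The forecaster judged that the saddle point would stand midway between reactant and product.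

Now to the optimised structures, beginning with the bond between the two carbons. It starts from C7-C9 at 1.54 Å at the reactant end of the path and reaches C7-C9 at 1.85 Å at the transition state. The forecast of 2.05 Å for C7-C9 was 0.20 Å too long. The carbon-oxygen bond runs from C5-O6 at 1.45 Å at the reactant end of the path to C5-O6 at 2.09 Å at the transition state. As for that distance, the forecast of 2.15 Å for C5-O6 was 0.06 Å too long, which counts as a hit.

How far have these two bonds come? The bond orders are of Wiberg's kind, in the IAO basis and the charges are IAO charges, at B3LYP-D3(BJ)/def2-SVP. The calculation finds a C7-C9 bond order of 0.53 at the transition state and a C5-O6 bond order of 0.31. C7-C9 has covered 42% of the way to its product bond order, and C5-O6 has covered 66% of the way to its product bond order. On average the two breaking bonds stand at 54% of their change in bond order. The blind forecast that the transition state would be central holds: the saddle point is central. Along the path the bonds change in one stage, with a synchronicity of 0.78 at the transition state.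

The ring tells its part of the story through a C7-C4 bond order of 1.24 at the transition state, a C2-C5 bond order of 1.39 and a C4-C2 bond order of 1.48. The departing fragment has an O6-C9 bond order of 1.50. The saddle point itself has a single imaginary frequency of 573i cm-1. Of the stretching of the two breaking bonds in the imaginary mode, C7-C9 makes up 69%.

That leaves the energy. What follows is free energy (low modes after Grimme, 1 M) at ωB97M-V/def2-TZVP on geometries from B3LYP-D3(BJ)/def2-SVP in the gas phase wherever nothing else is named, with each barrier counted from the minimum at the reactant end of the path. Across the whole step the numbers come to a -17.5 kcal/mol reaction energy in free energy (low modes after Grimme, 1 M) between the minima at the two ends of the path at ωB97M-V/def2-TZVP//B3LYP-D3(BJ)/def2-SVP in the gas phase. The climb to the saddle point comes out as a barrier in free energy (low modes after Grimme, 1 M) above the minimum at the reactant end of the path at ωB97M-V/def2-TZVP//B3LYP-D3(BJ)/def2-SVP in the gas phase that comes to 33.8 kcal/mol. The blind forecast of 27.5 kcal/mol for the barrier in free energy (low modes after Grimme, 1 M) above the minimum at the reactant end of the path at ωB97M-V/def2-TZVP//B3LYP-D3(BJ)/def2-SVP in the gas phase was 6.3 kcal/mol too low.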